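In the azine `CC(=O)c1ccc(-[c:1]2[n:8][n:5][cH:4][n:7][n:3]2)cc1`, the ring holds two carbon atoms and four nitrogen atoms. Its carbon C1 bears a para-acetylphenyl group, and its carbon C4 bears a hydrogen atom. Within the ring, C1 is bonded to N3 and N8, C4 is bonded to N5 and N7, N3 is bonded to N7, and N8 is bonded to N5. The alkyne `[CH:10]#[CH:9]` is ethyne: C9 and C10 are joined by a triple bond, and each bears one hydrogen atom. The step as drawn is `CC(=O)c1ccc(-[c:1]2[n:8][n:5][cH:4][n:7][n:3]2)cc1.[CH:10]#[CH:9]>>CC(=O)c1ccc([C@:1]23[N:8]=[N:5][C@H:4]([N:7]=[N:3]2)[CH:9]=[CH:10]3)cc1`. The step drawn here, read from left to right, is a Diels-Alder reaction of an azine with an alkyne. Two bonds form: C1-C10 forms between the ring carbon bearing the aryl group and one alkyne carbon, and C4-C9 forms between the ring carbon bearing hydrogen and the other alkyne carbon. In the azine ring, C1-N3, C1-N8, N7-C4 and N5-C4 each drop to a single bond, and N3-N7 and N8-N5 each rise to a double bond. The triple bond C10-C9 becomes a double bond. New in the product `CC(=O)c1ccc([C@:1]23[CH:10]=[CH:9][C@H:4]([N:5]=[N:8]2)[N:7]=[N:3]3)cc1` is a bicyclic skeleton with C1 and C4 as bridgeheads, joined by three bridges of two atoms each: two nitrogen pairs and the carbon pair C9 and C10. C1 now bears the aryl group, N3, N8 and C10; C4 bears its hydrogen, N5, N7 and C9. Barriers from the separated molecules, in electronic energy, in the gas phase, on geometries optimised at B3LYP-D3(BJ)/def2-SVP. This step's barrier reads 14.0 kcal/mol at B3LYP-D3(BJ)/def2-SVP and 16.1 kcal/mol at B3LYP-D3(BJ)/def2-TZVP, a move by +2.1 kcal/mol. The median move among 182 steps of its class computed alike is +3.0 kcal/mol; eight of ten moves range from +2.5 kcal/mol to +4.0 kcal/mol: this step lies under the lower end of that span. For a next step computed alike expect the barrier at B3LYP-D3(BJ)/def2-TZVP within 1.0 kcal/mol of its barrier at B3LYP-D3(BJ)/def2-SVP plus the class's median: in eight of ten cases or more a counted step stayed within the allowance. With nothing added this step's barriers at B3LYP-D3(BJ)/def2-SVP and at B3LYP-D3(BJ)/def2-TZVP lie 2.1 kcal/mol apart; the sum comes to 17.0 kcal/mol with the median, 0.9 kcal/mol away: within the allowance; that allowance is the span's longer side from the median: a step can lie beyond the end nearer the median and within the allowance. This step does not belong to the 182 steps counted.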